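The groups on the reacting atoms can be read from the reaction as drawn: `[CH3:4][OH:6].COC(=O)c1ccc([C:9](C)=[O:5])cc1>>[CH2:4]=[O:6].COC(=O)c1ccc([C@H:9](C)[OH:5])cc1`. As drawn, from left to right, this step is an uncatalysed transfer of two hydrogens from an alcohol to a carbonyl group.

The alcohol is methanol, `[CH3:4][OH:6]`. Its carbon, C4, is bonded to O6 and to three hydrogens, one of which is called H4 here. Its oxygen, O6, bears the hydroxyl hydrogen H6. Neither atom carries a carbon substituent. The carbonyl partner is `COC(=O)c1ccc([C:9](C)=[O:5])cc1`, a methyl ketone built on a six-membered benzene ring. Its carbonyl carbon, C9, is double-bonded to O5 and also bonded to a methyl group and to a ring carbon. C9 and O5 bear no hydrogen as drawn. A methyl ester group stands para to the ketone on the same ring, and neither that group nor the ring holds a labelled atom.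

Four bonds to hydrogen change between these two molecules. H4-C4 breaks and H4-C9 forms, which takes H4 from one carbon to the other. O6-H6 breaks and H6-O5 forms, which takes H6 from one oxygen to the other. C4-O6 rises to a double bond, and C9-O5 drops to a single bond.

One product is formaldehyde, `[CH2:4]=[O:6]`, where C4 retains two hydrogens and O6 bears none. The other is the secondary alcohol `COC(=O)c1ccc([C@H:9](C)[OH:5])cc1`, where the new hydroxyl group is O5 with the former H6, and C9 now bears the former H4 and is drawn as a stereocentre of one defined configuration.

On geometries from B3LYP-D3(BJ)/def2-SVP throughout: electronic energies in the gas phase, with barriers from the separated molecules. 32.4 kcal/mol at M06-2X/def2-TZVP, 33.6 kcal/mol at ωB97M-V/def2-TZVP: this step's barrier moves by +1.2 kcal/mol between the two. Its class, 92 steps computed alike, has a median of +1.3 kcal/mol for that change, with eight of ten from +0.9 kcal/mol to +1.6 kcal/mol: this step lies inside that span. Add the class's median to a barrier at M06-2X/def2-TZVP: in eight of ten or more of these steps the sum lay within 0.4 kcal/mol of the barrier at ωB97M-V/def2-TZVP; on a next step of the class allow for as much. On this step itself 32.4 kcal/mol with the median added gives 33.7 kcal/mol, 0.1 kcal/mol from the 33.6 kcal/mol at ωB97M-V/def2-TZVP: within that allowance; taken as it is, the barrier at M06-2X/def2-TZVP misses that at ωB97M-V/def2-TZVP by 1.2 kcal/mol; this step is one of the 92 steps counted.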